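Start with what hangs on the ring, before thinking about any mechanism. The reactant `CCC(=O)[C:1]1=[C:9](C)[CH2:3][S:4](=O)(=O)[CH2:8]1` is a five-membered ring with a sulfone at one corner. S4 carries two oxygens and is flanked by two methylene carbons, C3 and C8. C8 sits on C1, which carries the propanoyl group, and C3 sits on C9, which carries a methyl group. Between C1 and C9 lies the ring double bond, so both substituents stand on the alkene carbons and the carbons next to sulfur bear only hydrogens. On the product side stand the diene `[CH2:3]=[C:9](C)[C:1](=[CH2:8])C(=O)CC` and sulfur dioxide, `O=[S:4]=O`. Sulfur ends up with its two oxygens and no carbon at all. C3 and C8 become the outer ends of the diene, and C1 and C9 its inner carbons, with the propanoyl group and the methyl group still where they were. Read from the drawing, C3-S4 and C8-S4 break, C1-C8 rises to a double bond, C3-C9 rises to a double bond, and C1-C9 drops to a single bond.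

What should happen can be argued from these structures alone. The forecaster reasoned that both carbon-sulfur bonds would go in one concerted stage, with sulfur dioxide departing as the diene takes shape. It expected the transition state to sit roughly midway, with both bonds stretched but unbroken. The forecaster reasoned that the propanoyl group on C1 could stabilise developing radical or anionic character at its neighbour C8, so C8-S4 should run slightly ahead of C3-S4; that premise is probably mistaken, since the group would be conjugated with such character at C3, through the ring double bond, and not at C8. The forecaster expected a barrier typical of this kind of fragmentation, and it thought the substitution would lower that a bit.

Now for the path itself, from the ring to the two products. Two conventions come first, and the energies go by this one: unless something else is named, an energy here is an electronic energy at B3LYP-D3(BJ)/def2-SVP in the gas phase, and a barrier is counted from the minimum at the reactant end of the path. For judging how far a bond has gone, the bond orders are of Wiberg's kind, in the IAO basis and the charges are IAO charges.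

Where does the transition state lie? The transition state lies at 49% of the stretch of the path in which the bonds change. The atoms to watch there are S4 and its two neighbours, C3 and C8. 49% into the stretch of the path in which the bonds change, the electronic energy at B3LYP-D3(BJ)/def2-SVP in the gas phase stands at 21.1 kcal/mol above the minimum at the reactant end of the path; C3-S4 is 2.44 Å long (bond order 0.28), C8-S4 is 2.21 Å long (0.39). The blind forecast that the transition state would be central holds: judged by how far the bond changes have come, the transition state is central.

How high does the transition state stand? The climb to it comes out as a barrier of 21.1 kcal/mol in electronic energy above the minimum at the reactant end of the path at B3LYP-D3(BJ)/def2-SVP in the gas phase. Beside it stands a barrier of 34.9 kcal/mol in electronic energy above the minimum at the reactant end of the path at ωB97M-V/def2-TZVP//B3LYP-D3(BJ)/def2-SVP in the gas phase. On the height of the climb, the blind forecast of 34.0 kcal/mol for the barrier in electronic energy above the minimum at the reactant end of the path at B3LYP-D3(BJ)/def2-SVP in the gas phase was 12.9 kcal/mol too high.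

On the far side of the transition state, the thing to look at is the same pair of carbon-sulfur bonds, now on their way to freeing sulfur dioxide. 75% into the stretch of the path in which the bonds change, the electronic energy at B3LYP-D3(BJ)/def2-SVP in the gas phase stands at 15.7 kcal/mol above the minimum at the reactant end of the path; C3-S4 is 2.72 Å long (bond order 0.10), C8-S4 is 2.54 Å long (0.15).

What of the sequence of the two carbon-sulfur bonds? C3-S4 reaches half of its change at 40% of the stretch of the path in which the bonds change, and C8-S4 reaches half of its change at 50% of that stretch. The blind forecast that C8-S4 would change before C3-S4 along the path has the numbers leaning against it: they put C3-S4 ahead, though not by enough on every measure for a firm call. As for the course of the whole change, the forecast that the path would run in one stage holds: along the path the bonds change in one stage.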